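We start from the drawing on the board: `CC(C)[C@@H]1[C@@H](C)[C@H:7]2[C:4](=O)[O:6][C@@H:1]1[CH:8]=[CH:5]2>>O=[C:4]=[O:6].CC(C)[C@@H]1[C@@H](C)[CH:7]=[CH:5][CH:8]=[CH:1]1`. C1 carries the ring oxygen O6, and C7 carries the carbonyl carbon C4, so an ester bridge spans these two bridgehead carbons. A second bridge between the same two atoms is the alkene, C8 and C5, with C8 on C1 and C5 on C7. The third bridge holds two saturated carbons: the one next to C1 bears the isopropyl group, and the one next to C7 bears the methyl group. On the right stand carbon dioxide and a cyclohexadiene. Two bonds break, C7-C4 and C1-O6. C7-C5 rises to a double bond, C8-C1 rises to a double bond, O6-C4 rises to a double bond, and C5-C8 drops to a single bond.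

The step drawn here, read from left to right, is a retro-Diels-Alder loss of carbon dioxide from the bicyclic adduct of a 2-pyrone and an alkene.

How high is the barrier of this step? And which number do we mean when we say "the barrier"? Does that number move with the kind of energy, with the method, with the medium?

We fix our terms now: the level is ωB97M-V/def2-TZVP//B3LYP-D3(BJ)/def2-SVP in the gas phase and the energies are given in electronic energy, unless something else is named; a barrier is counted from the reactant at its lowest located minimum. The calculation finds a 39.1 kcal/mol barrier in electronic energy above the reactant at its lowest located minimum at ωB97M-V/def2-TZVP//B3LYP-D3(BJ)/def2-SVP in the gas phase.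

Now we walk through the kinds of energy. Our first correction gives a 36.4 kcal/mol barrier in electronic energy with zero-point energy above the reactant at its lowest located minimum at ωB97M-V/def2-TZVP//B3LYP-D3(BJ)/def2-SVP in the gas phase. The thermal terms take us on to a 36.9 kcal/mol barrier in enthalpy above the reactant at its lowest located minimum at ωB97M-V/def2-TZVP//B3LYP-D3(BJ)/def2-SVP in the gas phase. The free energy of activation is the difference in Gibbs energy between the saddle point and the reactant, the quantity that enters a rate through transition state theory. The harmonic treatment of the vibrations gives a 35.8 kcal/mol barrier in free energy (harmonic, 1 atm) above the reactant at its lowest located minimum at ωB97M-V/def2-TZVP//B3LYP-D3(BJ)/def2-SVP in the gas phase. A separate treatment of the low modes gives a 36.0 kcal/mol barrier in free energy (low modes after Grimme, 1 atm) above the reactant at its lowest located minimum at ωB97M-V/def2-TZVP//B3LYP-D3(BJ)/def2-SVP in the gas phase. A change of standard state completes the walk, with a 35.8 kcal/mol barrier in free energy (harmonic, 1 M) above the reactant at its lowest located minimum at ωB97M-V/def2-TZVP//B3LYP-D3(BJ)/def2-SVP in the gas phase and a 36.0 kcal/mol barrier in free energy (low modes after Grimme, 1 M) above the reactant at its lowest located minimum at ωB97M-V/def2-TZVP//B3LYP-D3(BJ)/def2-SVP in the gas phase.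

Next we keep the geometries and change the method. On the geometries optimised at B3LYP-D3(BJ)/def2-SVP, the saddle point's and those of the minima on both sides, the barrier in electronic energy above the reactant at its lowest located minimum in the gas phase comes to 31.8 kcal/mol at B3LYP-D3(BJ)/def2-SVP, 41.4 kcal/mol at M06-2X/6-31G(d), 39.7 kcal/mol at M06-2X/def2-TZVP, 37.1 kcal/mol at PBE0-D3(BJ)/def2-SVP and 39.1 kcal/mol at ωB97M-V/def2-TZVP. Three shifts stand against the geometry's own level. First, set against B3LYP-D3(BJ)/def2-SVP, M06-2X/6-31G(d)//B3LYP-D3(BJ)/def2-SVP raises the barrier, counted from the reactant at its lowest located minimum, by 9.6 kcal/mol, both in electronic energy in the gas phase. Next, set against B3LYP-D3(BJ)/def2-SVP, M06-2X/def2-TZVP//B3LYP-D3(BJ)/def2-SVP raises the barrier, counted from the reactant at its lowest located minimum, by 7.9 kcal/mol, both in electronic energy in the gas phase. Last, set against B3LYP-D3(BJ)/def2-SVP, PBE0-D3(BJ)/def2-SVP//B3LYP-D3(BJ)/def2-SVP raises the barrier, counted from the reactant at its lowest located minimum, by 5.3 kcal/mol, both in electronic energy in the gas phase.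

The medium remains, with two continuum models for each of two solvents. Going from the gas phase to a conductor-like polarizable continuum model of toluene at B3LYP-D3(BJ)/def2-SVP, in electronic energy, lowers the barrier, counted from the reactant at its lowest located minimum, by 1.2 kcal/mol, and going from the gas phase to the SMD (solvation model based on density) continuum model of toluene at B3LYP-D3(BJ)/def2-SVP, in electronic energy, moves the barrier, counted from the reactant at its lowest located minimum, by 0.9 kcal/mol, which counts as about the same. Going from the gas phase to a conductor-like polarizable continuum model of acetonitrile at B3LYP-D3(BJ)/def2-SVP, in electronic energy, lowers the barrier, counted from the reactant at its lowest located minimum, by 2.4 kcal/mol, and going from the gas phase to the SMD (solvation model based on density) continuum model of acetonitrile at B3LYP-D3(BJ)/def2-SVP, in electronic energy, lowers the barrier, counted from the reactant at its lowest located minimum, by 2.0 kcal/mol.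

Where does the step lead? The path ends with a reaction energy in electronic energy between the minima at the two ends of the path at ωB97M-V/def2-TZVP//B3LYP-D3(BJ)/def2-SVP in the gas phase that comes to -3.8 kcal/mol. The same path also shows a reaction energy in electronic energy between the minima at the two ends of the path at B3LYP-D3(BJ)/def2-SVP in the gas phase that comes to -6.6 kcal/mol.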